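`Cl[C:8]#[N+:4][N-:7]c1ccccc1.COC(OC)[C:9]#[CH:3]>>COC(OC)[c:9]1[n:7](-c2ccccc2)[n:4][c:8](Cl)[cH:3]1`

`Cl[C:8]#[N+:4][N-:7]c1ccccc1.c1cc([C:9]#[CH:3])ccn1>>Cl[c:8]1[n:4][n:7](-c2ccccc2)[c:9](-c2ccncc2)[cH:3]1`

The pair shown is made of two reactions of a single class: from left to right as drawn, a 1,3-dipolar cycloaddition of a nitrile imine to an alkyne each time.

One group is changed between the two structures: the dimethoxymethyl member has a dimethoxymethyl group on C9, and the 4-pyridyl member has a 4-pyridyl group there. On the left-hand side of each reaction stand two molecules. One is the same in both members: a chain of C8, N4 and N7, with chlorine on C8, a phenyl ring on N7, a triple bond C8-N4, a formal plus charge on N4 and a formal minus charge on N7. The other is a terminal alkyne, with a triple bond C3-C9, hydrogen on C3 and the changed group on C9. On the right-hand side of each reaction stands one molecule, with a five-membered ring of C8, N4, N7, C9 and C3. It has two bonds that the left-hand side has not: C8-C3 and N7-C9 form. No link between two atoms is gone; C8-N4 and C3-C9, triple on the left-hand side, are double bonds in the ring as one draws it, and the formal charges are gone. The changed group sits directly on C9, an atom whose bonds change, on both sides of both members. In the dimethoxymethyl member it is joined to C9 through the carbon that bears the two methoxy groups; in the 4-pyridyl member, through the ring carbon opposite the ring nitrogen. On the right-hand side C9 stands next to N7, which bears the phenyl ring.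

Reaction energies are ranked with their signs, the more negative being the lower, and not ranked at 1.0 kcal/mol or less apart; the level B3LYP-D3(BJ)/def2-SVP and the gas phase are common to the four reaction energies; structures are not part of the comparison: reactants and products are those of B3LYP-D3(BJ)/def2-SVP, and so are the harmonic frequencies; a reaction energy is, for both members, the difference between the separate, relaxed molecules of the two sides, left-hand side subtracted from right-hand side; each free energy is that of ideal gases at 1 atm and 298.15 K; where two molecules become one, the free motion of two is traded for vibration in one, and the entropy so lost puts the reaction energy in free energy above the electronic one.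

The reaction energies in electronic energy are -115.6 kcal/mol (the dimethoxymethyl member) and -111.9 kcal/mol (the 4-pyridyl member): the dimethoxymethyl member is lower in reaction energy by 3.7 kcal/mol.

In free energy the dimethoxymethyl member shows a reaction energy of -95.5 kcal/mol, the 4-pyridyl member one of -92.7 kcal/mol; the two differ by 2.8 kcal/mol, with the dimethoxymethyl member the lower.

The difference, the 4-pyridyl member's reaction energy less the dimethoxymethyl member's, is itself a reaction energy: that of a formal exchange, the 4-pyridyl member's reaction run forwards and the dimethoxymethyl member's run backwards.

The shifts from electronic energy to free energy are +20.1 kcal/mol (the dimethoxymethyl member) and +19.2 kcal/mol (the 4-pyridyl member); with its sign, the difference is +3.7 kcal/mol before and +2.8 kcal/mol after the change, 0.9 kcal/mol apart.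

For 114 pairs from 136 reactions of the class, by size, reaction energies shift by 19.5 kcal/mol in the median and differences change by 0.4 kcal/mol; eight in ten differences change by no more than 1.0 kcal/mol; a lower member is named in electronic energy in 87 pairs; in free energy that member stays lower in 83, gives way in 1, and the call is too close in 3; that count includes this pair.

In the case of one more pair from this class, the difference in electronic energy serves as the estimate in free energy, to within 1.0 kcal/mol eight times out of ten; of the 87 ranked pairs the ranking survives in 83; the 0.4 kcal/mol of a difference compares with 19.5 kcal/mol for a reaction energy on its own: at least double; the 1.0 kcal/mol reflects how the differences scatter, not how accurate the harmonic treatment is.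

For this pair the rule is off by 0.9 kcal/mol, a miss within the 1.0 kcal/mol that covers eight pairs in ten; and the dimethoxymethyl member keeps the lower reaction energy from electronic energy to free energy.

How often such an estimate holds was counted on some computed cases of the class; for further cases it may hold less often.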